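`C/[N+:5]([O-:1])=[CH:2]/C#N.C[N:4]=[CH2:7]`

The bonds to make are C2-N4 and O1-C7, and you can find all four atoms in the labels of `C/[N+:5]([O-:1])=[CH:2]/C#N.C[N:4]=[CH2:7]>>C[N:5]1[O:1][CH2:7][N:4](C)[C@@H:2]1C#N`. Does any bond break outright? As drawn, none does: the double bonds C2-N5 and N4-C7 each drop to a single bond. Now read the two molecules. N5 carries a methyl group, O1 and the double bond to C2, with a formal plus charge on N5 and a formal minus charge on O1. C2 carries the cyano group and one hydrogen. In the other molecule, N4 carries a methyl group and the double bond to C7, a methylene end. In the product, N5, O1, C7, N4 and C2 stand in a five-membered ring, and the formal charges are gone.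

As drawn, from left to right, this step is a 1,3-dipolar cycloaddition of a nitrone to an imine.

Where do the structures come from? The saddle point and the minima on both sides were optimised at B3LYP-D3(BJ)/def2-SVP, and at the saddle point the reacting atoms form a ring of five atoms. Every other level you meet here is a single point on those geometries. Two questions are open. How high is the barrier at the level of the geometry? And how far does that number differ at the other levels?

One convention for what comes: unless the sentence names something else, read every energy as electronic energy at B3LYP-D3(BJ)/def2-SVP in the gas phase and every barrier as measured from the separated molecules. Start with the level of the geometry. The calculation gives a 10.4 kcal/mol barrier at B3LYP-D3(BJ)/def2-SVP in the gas phase, in electronic energy, above the separated molecules. What about the two ends of the step? There you have a reaction energy of -17.7 kcal/mol at B3LYP-D3(BJ)/def2-SVP in the gas phase, in electronic energy, between the separate, relaxed molecules of the two sides.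

Now take the other levels one at a time. Keep the basis set of the geometry and swap the functional. On those geometries you now get an 11.7 kcal/mol barrier at ωB97X-D/def2-SVP//B3LYP-D3(BJ)/def2-SVP in the gas phase, in electronic energy, above the separated molecules. For the ends of the step you get a reaction energy of -24.8 kcal/mol at ωB97X-D/def2-SVP//B3LYP-D3(BJ)/def2-SVP in the gas phase, in electronic energy, between the separate, relaxed molecules of the two sides. Set against B3LYP-D3(BJ)/def2-SVP, ωB97X-D/def2-SVP//B3LYP-D3(BJ)/def2-SVP raises the barrier, counted from the separated molecules, by 1.3 kcal/mol; both barriers are in electronic energy in the gas phase.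

Next, hold that functional and swap the basis set. What do you get? You find a 14.0 kcal/mol barrier at ωB97X-D/6-311+G(d,p)//B3LYP-D3(BJ)/def2-SVP in the gas phase, in electronic energy, above the separated molecules. The whole step comes out with a reaction energy of -20.7 kcal/mol at ωB97X-D/6-311+G(d,p)//B3LYP-D3(BJ)/def2-SVP in the gas phase, in electronic energy, between the separate, relaxed molecules of the two sides. Set against B3LYP-D3(BJ)/def2-SVP, ωB97X-D/6-311+G(d,p)//B3LYP-D3(BJ)/def2-SVP raises the barrier, counted from the separated molecules, by 3.6 kcal/mol; both barriers are in electronic energy in the gas phase.

Then hold that basis set and swap the functional once again. Now the saddle point carries a 12.1 kcal/mol barrier at M06-2X/6-311+G(d,p)//B3LYP-D3(BJ)/def2-SVP in the gas phase, in electronic energy, above the separated molecules. Its partner number for the whole step is a reaction energy of -25.5 kcal/mol at M06-2X/6-311+G(d,p)//B3LYP-D3(BJ)/def2-SVP in the gas phase, in electronic energy, between the separate, relaxed molecules of the two sides. Set against B3LYP-D3(BJ)/def2-SVP, M06-2X/6-311+G(d,p)//B3LYP-D3(BJ)/def2-SVP raises the barrier, counted from the separated molecules, by 1.7 kcal/mol; both barriers are in electronic energy in the gas phase.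

One level remains, and it differs from the one before in both functional and basis set. How high is the barrier now? Here you read a 13.1 kcal/mol barrier at ωB97M-V/def2-TZVP//B3LYP-D3(BJ)/def2-SVP in the gas phase, in electronic energy, above the separated molecules. For the whole step you get a reaction energy of -24.1 kcal/mol at ωB97M-V/def2-TZVP//B3LYP-D3(BJ)/def2-SVP in the gas phase, in electronic energy, between the separate, relaxed molecules of the two sides. Set against B3LYP-D3(BJ)/def2-SVP, ωB97M-V/def2-TZVP//B3LYP-D3(BJ)/def2-SVP raises the barrier, counted from the separated molecules, by 2.7 kcal/mol; both barriers are in electronic energy in the gas phase.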